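What sits on the reacting atoms can be read off the step as drawn: `C=C/[CH:3]=[C:7](c1ccc(C(F)(F)F)cc1)\[CH:8]=[CH:5]/[CH3:2]>>C=C[CH2:3]/[C:7](c1ccc(C(F)(F)F)cc1)=[CH:8]\[CH:5]=[CH2:2]`.

As drawn, from left to right, this step is a [1,5]-sigmatropic hydrogen shift.

Which carbons take part? Five of them, in one open chain: C2, C5, C8, C7 and C3. C2 is a methyl carbon at one end of this chain, and H2 is one of its three hydrogens. C5 and C8 each bear one hydrogen. C7 bears the aryl group, a benzene ring with a trifluoromethyl group para to C7. C3, at the other end, bears one hydrogen and a vinyl group.

What kind of molecule is the reactant? It is an open-chain conjugated triene: the double bonds of the vinyl group, of C3-C7 and of C5-C8 alternate with single bonds. The C5-C8 double bond is drawn cis, with C7 and C2 on one side. Across the C3-C7 double bond, the vinyl group and C8 stand on one side.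

Which bonds change? One bond to hydrogen forms and one breaks: H2-C2 breaks and H2-C3 forms. Along the chain, C3-C7 drops to a single bond, C8-C7 rises to a double bond, C5-C8 drops to a single bond, and C2-C5 rises to a double bond. No carbon-carbon bond forms or breaks, and reactant and product are isomers.

What is new in the product? C3 now bears two hydrogens, the former H2 among them, and with its vinyl group forms an allyl group on C7. C2 is a methylene end. The product is a conjugated diene with double bonds at C8-C7 and C2-C5. C3 and C5 are drawn cis across C8-C7.

Counted from the reactant at its lowest located minimum: electronic energies, gas phase, geometries from B3LYP-D3(BJ)/def2-SVP throughout.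

-0.2 kcal/mol: by so much this step's barrier moves from M06-2X/def2-TZVP, 40.9 kcal/mol, to ωB97M-V/def2-TZVP, 40.7 kcal/mol.

For that change the class's median is +0.2 kcal/mol over 502 steps computed alike; eight of ten lie between -0.4 kcal/mol and +1.0 kcal/mol; this step lies inside that span.

Between M06-2X/def2-TZVP and ωB97M-V/def2-TZVP the class's median move is small, +0.2 kcal/mol: on a next step of this class computed alike it is the allowance that counts: 0.8 kcal/mol around the barrier at M06-2X/def2-TZVP with the median added, as in eight of ten or more of these steps.

For this step too the sum came within the allowance: 41.1 kcal/mol, 0.4 kcal/mol from its barrier at ωB97M-V/def2-TZVP.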